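`CC/[CH:1]=[N+:5](/C)[O-:7].C[C:8](C=O)=[CH2:9]`

Start with what sits on the reacting atoms. C1 carries an ethyl group and one hydrogen, and it is double-bonded to the formally positive N5, which bears a methyl group and O7 with its formal negative charge. On the other partner, C8 carries a methyl group and a formyl group, and it is double-bonded to the methylene end, C9. The reaction as drawn is `CC/[CH:1]=[N+:5](/C)[O-:7].C[C:8](C=O)=[CH2:9]>>CC[C@H:1]1[N:5](C)[O:7][CH2:9][C@@:8]1(C)C=O`. The step drawn here, read from left to right, is a 1,3-dipolar cycloaddition of a nitrone to an alkene. C1-C8 is one new bond and O7-C9 the other, and a five-membered ring closes through C1, N5, O7, C9 and C8. C8 ends up with four carbon neighbours.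

The forecaster reasoned that the aldehyde conjugated with the alkene should make it an activated partner for the nitrone. The forecaster reasoned that a new quaternary carbon at C8 should add some cost at the transition state. It thought that two pi bonds would become two sigma bonds, so the step should release energy. It thought the quaternary centre would take back some of that energy.

Before any energy, the terms of the count: the setting, unless another is named: electronic energy, ωB97M-V/def2-TZVP//B3LYP-D3(BJ)/def2-SVP, the gas phase, with a barrier measured from the separated molecules. The calculation finds a 13.9 kcal/mol barrier at ωB97M-V/def2-TZVP//B3LYP-D3(BJ)/def2-SVP in the gas phase, in electronic energy, above the separated molecules for the exo transition state, with the formyl group s-trans to the reacting C8-C9 double bond. The blind forecast of 14.0 kcal/mol for the barrier in electronic energy above the separated molecules at ωB97M-V/def2-TZVP//B3LYP-D3(BJ)/def2-SVP in the gas phase came out 0.1 kcal/mol too high, which counts as a hit.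

Zero-point energy is the vibrational energy that a molecule keeps even at absolute zero. With that term included, the path shows a 15.5 kcal/mol barrier at ωB97M-V/def2-TZVP//B3LYP-D3(BJ)/def2-SVP in the gas phase, in electronic energy with zero-point energy, above the separated molecules. Enthalpy comes next, with a 14.9 kcal/mol barrier at ωB97M-V/def2-TZVP//B3LYP-D3(BJ)/def2-SVP in the gas phase, in enthalpy, above the separated molecules. Then comes free energy, with a 28.7 kcal/mol barrier at ωB97M-V/def2-TZVP//B3LYP-D3(BJ)/def2-SVP in the gas phase, in free energy (harmonic, 1 atm), above the separated molecules. Treating the low modes after Grimme gives a 29.1 kcal/mol barrier at ωB97M-V/def2-TZVP//B3LYP-D3(BJ)/def2-SVP in the gas phase, in free energy (low modes after Grimme, 1 atm), above the separated molecules. A change of standard state brings a 26.8 kcal/mol barrier at ωB97M-V/def2-TZVP//B3LYP-D3(BJ)/def2-SVP in the gas phase, in free energy (harmonic, 1 M), above the separated molecules. With the low modes treated after Grimme, that standard state gives a 27.2 kcal/mol barrier at ωB97M-V/def2-TZVP//B3LYP-D3(BJ)/def2-SVP in the gas phase, in free energy (low modes after Grimme, 1 M), above the separated molecules.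

So far every count has begun at the separated molecules. The two partners can also sit together as a complex at the reactant end of the path, and that minimum is a starting point of its own. Counted from it, the climb comes to a 19.7 kcal/mol barrier at ωB97M-V/def2-TZVP//B3LYP-D3(BJ)/def2-SVP in the gas phase, in electronic energy, above the complex of the two partners. With zero-point energy included, the complex gives a 20.5 kcal/mol barrier at ωB97M-V/def2-TZVP//B3LYP-D3(BJ)/def2-SVP in the gas phase, in electronic energy with zero-point energy, above the complex of the two partners. Enthalpy from this zero gives a 19.2 kcal/mol barrier at ωB97M-V/def2-TZVP//B3LYP-D3(BJ)/def2-SVP in the gas phase, in enthalpy, above the complex of the two partners. Free energy from the complex gives a 24.3 kcal/mol barrier at ωB97M-V/def2-TZVP//B3LYP-D3(BJ)/def2-SVP in the gas phase, in free energy (harmonic, 1 atm), above the complex of the two partners. Low modes treated after Grimme give a 22.6 kcal/mol barrier at ωB97M-V/def2-TZVP//B3LYP-D3(BJ)/def2-SVP in the gas phase, in free energy (low modes after Grimme, 1 atm), above the complex of the two partners.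

Now the end of the path. The step delivers a reaction energy of -25.8 kcal/mol at ωB97M-V/def2-TZVP//B3LYP-D3(BJ)/def2-SVP in the gas phase, in electronic energy, between the separate, relaxed molecules of the two sides. The blind forecast of -28.0 kcal/mol for the reaction energy in electronic energy between the separate, relaxed molecules of the two sides at ωB97M-V/def2-TZVP//B3LYP-D3(BJ)/def2-SVP in the gas phase came out 2.2 kcal/mol too low. The path closes with a reaction energy of -19.3 kcal/mol at ωB97M-V/def2-TZVP//B3LYP-D3(BJ)/def2-SVP in the gas phase, in electronic energy, between the minima at the two ends of the path. The calculation also reports a reaction energy of -12.8 kcal/mol at B3LYP-D3(BJ)/def2-SVP in the gas phase, in electronic energy, between the minima at the two ends of the path.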